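A: Here is the problem. Take `NO[C:1](=O)[CH2:2][CH2:9][CH:7]=O>>[CH2:9]=[CH2:2].NO[C:1](=O)[CH:7]=O`. The level is B3LYP-D3/TZVP in the gas phase and the energies are given in electronic energy, unless something else is named; a barrier is counted from the reactant as the data set optimised it on its own. The energies are the RGD1 data set's own, at B3LYP-D3/TZVP; the set assigned the saddle point to this reaction with a trained classifier and reports no path followed from it at a DFT level; bond orders and charges are ours, at B3LYP-D3(BJ)/def2-SVP on the data set's geometries. How high is the barrier, and is the transition state early, central or late?

B: Read the structures before anything else. What is bonded to what in the reactant?

A: C1 is the ester carbonyl carbon, and it carries the methylene C2. C2 is bonded to the second methylene C9, and C9 to the aldehyde carbon C7. In the products, C2 and C9 make up ethene, and C1 is bonded directly to C7.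

B: So which bonds change?

A: C2-C1 breaks and C9-C7 breaks. C1-C7 forms. C2-C9 rises to a double bond. The four labelled carbons are the reacting atoms, so they make a four-membered ring at the saddle point.

B: Then the two-carbon unit is cut out and the two carbonyl carbons are joined. What does that ring look like at the saddle point?

A: The calculation gives lengths of 1.90 Å for C1-C7 and 2.21 Å for C2-C1 and 1.76 Å for C9-C7 at the transition state.

B: Lengths alone do not tell me how far each bond has changed. What measure do you use?

A: Bond orders: charges are IAO charges and bond orders are Wiberg bond orders in the IAO basis, at B3LYP-D3(BJ)/def2-SVP on the data set's geometries. On the two breaking bonds, the bond order of C2-C1 at the transition state, 0.24, is smaller than that of C9-C7, 0.61. The new bond shows a C1-C7 bond order of 0.48 at the transition state, and the ethene unit shows a C2-C9 bond order of 1.27.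

B: And as shares of each bond's change between reactant and product?

A: On that count, C2-C1 stands at 75% of its change in bond order, while C9-C7 stands at 39% of its change in bond order. For the new bond, C1-C7 stands at 53% of its change in bond order.

B: How does the ester-side cleavage stand against the other two?

A: At the transition state, C2-C1 is further along than C9-C7, and C2-C1 is further along than C1-C7 at the transition state.

B: Now the position of the whole saddle point. What is the average?

A: The calculation says that on average the three forming and breaking bonds stand at 55% of their change in bond order at the transition state. Accordingly, this is a central transition state.

B: Two single bonds are traded for one single bond and one extra bond within ethene. How do the two sides compare in energy?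

A: The calculation gives a reaction energy of 36.0 kcal/mol in electronic energy at B3LYP-D3/TZVP in the gas phase (between the molecules of the two sides, each as the data set optimised it on its own).

B: And the climb itself?

A: The calculation gives an 86.6 kcal/mol barrier in electronic energy at B3LYP-D3/TZVP in the gas phase (above the reactant as the data set optimised it on its own).

B: What about the back reaction, ethene inserting between the two carbonyl carbons?

A: For that direction the calculation gives a reverse barrier of 50.6 kcal/mol in electronic energy at B3LYP-D3/TZVP in the gas phase (above the separate products, each as the data set optimised it on its own).

The answer: a barrier of 86.6 kcal/mol in electronic energy at B3LYP-D3/TZVP in the gas phase (above the reactant as the data set optimised it on its own); a central transition state.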